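`c1(O)c(-c2n[nH]cc2-c2ccccc2)cc(c(OC[CH:5]=[CH2:4])[c:1]1)Cl`

Student: What has to happen to the radical carbon C1 in this step, `c1(O)c(-c2n[nH]cc2-c2ccccc2)cc(c(OC[CH:5]=[CH2:4])[c:1]1)Cl>>c1c(-c2c[nH]nc2-c2cc(c3[c:1]([CH2:4][CH:5]CO3)c2O)Cl)cccc1`?

Tutor: C4-C1 is the bond that has to form, and as drawn no bond breaks. C4-C5, the double bond of the allyl group, turns into a single bond. In kind, the step is a closure of a six-membered ring by an aryl radical at an allyl group.

Which groups sit on or next to the reacting atoms? C1 is a ring carbon with an open valence, and its two ring neighbours carry the hydroxyl group and the allyloxy oxygen. C4 is the terminal methylene of the allyl group. C5 is the inner carbon, joined to the methylene next to that oxygen. In the product, C5 is the radical centre.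

Two questions stand open. How close have C4 and C1 come at the saddle point, and how much has C4-C5 changed there? The saddle point shows C4-C1 measuring 2.33 Å in the transition structure, beside C4-C5 measuring 1.34 Å in the transition structure. For comparison, the reactant has C4-C5 at 1.32 Å at the path's start. The product has C4-C1 measuring 1.51 Å in the path's last minimum, along with C4-C5 measuring 1.48 Å at the product end of the path.

Now the energies: how high is the barrier, and where does the step finish? For these, the zero is the path's first minimum, in gas-phase electronic energy. Behind both geometries and energies stands OrbMol v2, which is a neural network potential. The climb comes out as a barrier of 6.9 kcal/mol. The balance of the step is a -41.2 kcal/mol reaction energy, between the minima at either end. The barrier belongs to one initial conformer. The potential aims to copy ωB97M-V in def2-TZVPD.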